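The groups on and next to the reacting atoms can be read directly from the drawn reaction: `CC(=O)[N-:9][N+:4](C)=[CH2:5].C[C:8](C#N)=[CH2:6]>>CC(=O)[N:9]1[N:4](C)[CH2:5][CH2:6][C@:8]1(C)C#N`. As drawn, from left to right, this step is a 1,3-dipolar cycloaddition of an azomethine imine to an alkene. The azomethine imine `[CH2:5]=[N+:4](C)[N-:9]C(C)=O` presents an open chain of three reacting atoms: N9, N4 and C5. N9 carries the formal negative charge and an acetyl group, whose carbonyl carbon is bonded directly to it. N4 carries the formal positive charge and a methyl group, and it is double-bonded to C5, a methylene end that bears two hydrogens and no other substituent. The alkene `[CH2:6]=[C:8](C)C#N` supplies the two remaining reacting atoms. C6 is its unsubstituted methylene end, and C8, the other alkene carbon, bears a methyl group and a cyano group. Two bonds form in the same step, C5-C6 and N9-C8, and they join the ends of the three-atom chain to the two alkene carbons. C5-N4 drops to a single bond, and C6-C8 drops to a single bond. The transition state of this step has the exo shape. The product `CC(=O)[N:9]1[N:4](C)[CH2:5][CH2:6][C@:8]1(C)C#N` contains a new five-membered ring made of two adjacent nitrogens and three carbons, and the bond between the two nitrogens is now a ring bond. Both formal charges are gone, with the acetyl group on N9 and the methyl group on N4 as ring substituents. C8 now bears four different groups, namely N9, C6, the methyl group and the cyano group, and it is drawn with a defined configuration. The geometries come from B3LYP-D3(BJ)/def2-SVP; the barriers, electronic energies in the gas phase, count from the separated molecules. From B3LYP-D3(BJ)/def2-SVP to ωB97M-V/def2-TZVP this step's barrier goes from 4.7 kcal/mol to 11.9 kcal/mol: by +7.2 kcal/mol. Of its class 95 steps are computed alike: for them that move has a median of +5.7 kcal/mol, and eight of ten lie between +5.0 kcal/mol and +7.1 kcal/mol: this step lies over the upper end of that span. A next step of this class computed alike: its barrier at B3LYP-D3(BJ)/def2-SVP plus the class's median, give or take 1.4 kcal/mol, is what to expect at ωB97M-V/def2-TZVP: it held in eight of ten or more of these steps. For this step the sum is 10.4 kcal/mol and the barrier at ωB97M-V/def2-TZVP 11.9 kcal/mol: 1.5 kcal/mol apart, outside the allowance.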